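`C[C:2]1=[C:4](C2CCCC2)[CH2:1]O[CH2:6]1`

The ring as drawn holds one oxygen and four carbons. C1 and C6 are the two saturated ring carbons, and each is bonded to the oxygen and carries two hydrogens. C1 is joined to C4, which bears the cyclopentyl group. C6 is joined to C2, which bears the methyl group. C2 and C4 share the double bond.

The reaction as drawn is `C[C:2]1=[C:4](C2CCCC2)[CH2:1]O[CH2:6]1>>C[c:2]1[c:4](C2CCCC2)[cH:1]o[cH:6]1.[H][H]`.

The step drawn here, read from left to right, is a loss of dihydrogen from a five-membered ring (a 1,4-elimination across the ring).

Which bonds change? H1-C1 and C6-H6 break, and H1-H6 forms. C1-C4 and C2-C6 each gain double-bond character, and C4-C2 drops to a single bond.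

What should the step cost? The forecaster reasoned that the gain from forming the furan ring would fall short of the cost of breaking two strong carbon-hydrogen bonds for one new bond between the hydrogens. The electronic energy should therefore be clearly uphill. It reasoned that the departing dihydrogen would carry a zero-point contribution left out of that count, which should put the electronic figure above the thermochemical one. For the barrier, the forecaster pictured the two hydrogens approaching each other while the carbon framework flattened. It reasoned that the carbon-hydrogen bonds would be much weakened while the new bond was only partly developed. The uphill balance should also push the transition state later.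

How high is the saddle point? Barriers are counted from the reactant at its lowest located minimum; unless something else is named they are given in electronic energy, in the gas phase, at ωB97M-V/def2-TZVP//B3LYP-D3(BJ)/def2-SVP. The calculation gives a 54.8 kcal/mol barrier in electronic energy above the reactant at its lowest located minimum at ωB97M-V/def2-TZVP//B3LYP-D3(BJ)/def2-SVP in the gas phase. The blind forecast of 50.0 kcal/mol for the barrier in electronic energy above the reactant at its lowest located minimum at ωB97M-V/def2-TZVP//B3LYP-D3(BJ)/def2-SVP in the gas phase came out 4.8 kcal/mol too low.

What becomes of that figure in the other kinds of energy? The next kind yields a 50.1 kcal/mol barrier in electronic energy with zero-point energy above the reactant at its lowest located minimum at ωB97M-V/def2-TZVP//B3LYP-D3(BJ)/def2-SVP in the gas phase. Enthalpy stands at a 49.8 kcal/mol barrier in enthalpy above the reactant at its lowest located minimum at ωB97M-V/def2-TZVP//B3LYP-D3(BJ)/def2-SVP in the gas phase. Then comes a 49.6 kcal/mol barrier in free energy (harmonic, 1 atm) above the reactant at its lowest located minimum at ωB97M-V/def2-TZVP//B3LYP-D3(BJ)/def2-SVP in the gas phase. The treatment of the low modes brings a 50.2 kcal/mol barrier in free energy (low modes after Grimme, 1 atm) above the reactant at its lowest located minimum at ωB97M-V/def2-TZVP//B3LYP-D3(BJ)/def2-SVP in the gas phase.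

The standard state of a free energy of dissolved molecules is the reference concentration at which each species is counted. On that footing the harmonic treatment has a 49.6 kcal/mol barrier in free energy (harmonic, 1 M) above the reactant at its lowest located minimum at ωB97M-V/def2-TZVP//B3LYP-D3(BJ)/def2-SVP in the gas phase. The treatment of the low modes has a 50.2 kcal/mol barrier in free energy (low modes after Grimme, 1 M) above the reactant at its lowest located minimum at ωB97M-V/def2-TZVP//B3LYP-D3(BJ)/def2-SVP in the gas phase.

From where is the climb counted? Up to now the zero has been the reactant at its lowest located minimum. The other starting point carries a 54.8 kcal/mol barrier in electronic energy above the minimum at the reactant end of the path at ωB97M-V/def2-TZVP//B3LYP-D3(BJ)/def2-SVP in the gas phase.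

Where does the step lead? The optimised structures have a reaction energy of 12.8 kcal/mol in electronic energy between the minima at the two ends of the path at B3LYP-D3(BJ)/def2-SVP in the gas phase. The single-point energies have a reaction energy of 14.3 kcal/mol in electronic energy between the minima at the two ends of the path at ωB97M-V/def2-TZVP//B3LYP-D3(BJ)/def2-SVP in the gas phase. The step carries a reaction energy of 15.5 kcal/mol in electronic energy between the separate, relaxed molecules of the two sides at ωB97M-V/def2-TZVP//B3LYP-D3(BJ)/def2-SVP in the gas phase. On the balance of the two sides, the blind forecast of 14.0 kcal/mol for the reaction energy in electronic energy between the separate, relaxed molecules of the two sides at ωB97M-V/def2-TZVP//B3LYP-D3(BJ)/def2-SVP in the gas phase came out 1.5 kcal/mol too low, which counts as a hit.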